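`FC(F)(F)[C:10]([CH:8]=[C:2]=[O:1])=[O:9].C[C:6]#[CH:5]`

Each member of this series pairs one and the same partner, `[O:1]=[C:2]=[CH:8][C:10](=[O:9])C(F)(F)F`, with a terminal alkyne. In that partner the trifluoromethyl group sits on C10, the carbon that carries the carbonyl oxygen O9. C10 is joined to C8, and C8 is doubly bonded to the ketene carbon C2, which carries O1. The alkyne has a hydrogen on C5 and the group that varies on C6. The four alkynes are `[CH:5]#[C:6]C` for the methyl member, `[CH:5]#[C:6]C(F)(F)F` for the trifluoromethyl member, `[CH:5]#[C:6]Cl` for the chloro member and `[CH:5]#[C:6]SC` for the methylthio member. Grouped by the atom bound to C6, the methyl and trifluoromethyl members place a carbon there, the chloro member a chlorine and the methylthio member a sulfur. In every member that group stands directly on a reacting atom, and C5 beside it bears a hydrogen. The trifluoromethyl group on C10 stays the same throughout, and in the trifluoromethyl member a second such group enters on C6.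

The reaction of the methyl member is `FC(F)(F)[C:10]([CH:8]=[C:2]=[O:1])=[O:9].C[C:6]#[CH:5]>>C[c:6]1[o:9][c:10](C(F)(F)F)[cH:8][c:2](=[O:1])[cH:5]1`. Two bonds form in every member: O9-C6 joins the carbonyl oxygen to the substituted alkyne carbon, and C2-C5 joins the ketene carbon to the alkyne carbon that bears the hydrogen. Along the way C10-C8 gains double-bond character, while O9-C10 and C8-C2 each drop to a single bond and C5-C6 drops from a triple to a double bond. The product of the methyl member, `Cc1cc(=O)cc(C(F)(F)F)o1`, carries a six-membered ring with one oxygen in it. That ring oxygen is flanked by the trifluoromethyl group on one side and the varied group on the other.

From the structures alone, the forecaster reasoned that the trifluoromethyl group on C10 would make the ketene side strongly electron-poor. It reasoned that the alkyne would then act as the electron-donating partner. The forecaster pictured a saddle point with positive character building up on C6. The substituent on C6 was thought to be decisive. Anything that donated electron density to that site should ease the reaction, and anything that withdrew it should hinder it. The forecaster judged the methylthio group to be the strongest donor of the set, through sulfur lone pairs conjugated with C6. The methyl group should donate less and come second. Chlorine was expected to stand behind methyl, since its inductive pull should outweigh its lone pairs. The trifluoromethyl group should withdraw with no compensating donation and should give the hardest case. The forecaster expected that the barriers would rise in the order methylthio, methyl, chloro, trifluoromethyl.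

For what follows, unless something else is named, an energy here is an electronic energy at ωB97M-V/def2-TZVP on geometries from B3LYP-D3(BJ)/def2-SVP in the gas phase, and a barrier is counted from the separated molecules. The blind forecast that the barriers would rise in the order the methylthio member, the methyl member, the chloro member and the trifluoromethyl member holds: in rising order of the barrier in electronic energy above the separated molecules at ωB97M-V/def2-TZVP//B3LYP-D3(BJ)/def2-SVP in the gas phase: the methylthio member, 9.8 kcal/mol; the methyl member, 17.4 kcal/mol; the chloro member, 21.2 kcal/mol; the trifluoromethyl member, 22.8 kcal/mol. These barriers cover a range of 13.0 kcal/mol between the lowest and the highest value of the barrier in electronic energy above the separated molecules at ωB97M-V/def2-TZVP//B3LYP-D3(BJ)/def2-SVP in the gas phase in the series. Beside it stands a range of 12.7 kcal/mol between the lowest and the highest value of the barrier in electronic energy above the separated molecules at B3LYP-D3(BJ)/def2-SVP in the gas phase in the series.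

Now the reaction energies. In rising order of the reaction energy in electronic energy between the separate, relaxed molecules of the two sides at ωB97M-V/def2-TZVP//B3LYP-D3(BJ)/def2-SVP in the gas phase: the chloro member, -61.4 kcal/mol; the methyl member, -58.6 kcal/mol, and the trifluoromethyl member, -58.3 kcal/mol, about the same; the methylthio member, -57.1 kcal/mol. Among the four members, in four of the five pairs that differ in both, the lower barrier in electronic energy above the separated molecules at ωB97M-V/def2-TZVP//B3LYP-D3(BJ)/def2-SVP in the gas phase goes with the higher reaction energy between the separate, relaxed molecules of the two sides, in the other one with the lower; in one further pair the barrier differs though the reaction energy does not.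

For the bonds that form, the bond orders are of Wiberg's kind, in the IAO basis, at B3LYP-D3(BJ)/def2-SVP. The transition state is early in all four members. The two forming bonds have made 14% of their change in bond order on average at the transition state of the methylthio member, while the two forming bonds have made 24% of their change in bond order on average at the transition state of the methyl member. For the other two, the two forming bonds have made 24% of their change in bond order on average at the transition state of the trifluoromethyl member, and the two forming bonds have made 23% of their change in bond order on average at the transition state of the chloro member.

What does C2-C5 show on its own? In rising order of the share of its change in bond order that C2-C5 has made at the transition state: the methylthio member, 28%, and the trifluoromethyl member, 28%, about the same; the chloro member, 35%, and the methyl member, 38%, about the same. And O9-C6? In rising order of the share of its change in bond order that O9-C6 has made at the transition state: the methylthio member, 1%; the methyl member, 10%, and the chloro member, 11%, about the same; the trifluoromethyl member, 19%. Among the four members, in every pair that differs in both, the lower barrier in electronic energy above the separated molecules at ωB97M-V/def2-TZVP//B3LYP-D3(BJ)/def2-SVP in the gas phase goes with the smaller share of its change in bond order that O9-C6 has made at the transition state; in one further pair the barrier differs though that share does not.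

The remaining quantity is how evenly the two bonds change. In rising order of the synchronicity at the transition state: the methylthio member, 0.04; the methyl member, 0.40; the chloro member, 0.47; the trifluoromethyl member, 0.82. Member by member the same two bonds can be compared. C2-C5 is further along than O9-C6 at the transition state of the methylthio member, and at the transition state of the methyl member, C2-C5 is further along than O9-C6. At the transition state of the chloro member, O9-C6 is less advanced than C2-C5.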